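The question is how high the barrier of the step below is, and what that number depends on. As drawn, the reaction is `C1CN(c2cccc([c:6]2[O-:2])-c2cc3cc(/C(N)=N\[H])ccc3[nH]2)CCC1.C[CH2:7][Br:4]>>C(/c1ccc2[nH]c(-c3[c:6](c(N4CCCCC4)ccc3)[O:2][CH2:7]C)cc2c1)(N)=N/[H].[Br-:4]`. In the substrate, O2 bears the negative charge and is bonded to C6, and the two ring carbons next to C6 carry the piperidine nitrogen and the indole unit. In the bromoethane, C7 is a methylene carbon bearing a methyl group and Br4. The O2-C7 bond forms and the C7-Br4 bond breaks. As drawn, the step is a displacement of halide from an alkyl halide by an aryloxide.

How high does the saddle point between these two sides stand? Does its height depend on the kind of energy quoted, and on the zero of the count?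

For this answer, gas-phase electronic energy is meant, measured from the isolated molecules, unless said otherwise. The energies and structures were obtained with a neural network potential, OrbMol v2. The calculation gives the step a barrier of 5.6 kcal/mol above the isolated molecules, in electronic energy. The barrier comes from one initial conformer.

How does that number change between bare electronic energy and free energy? In the treatment of low modes after Grimme, each vibration's entropy lies between that of a harmonic oscillator and that of a free rotor, the softer the vibration the closer to the rotor, while zero-point energy and enthalpy stay harmonic. On the scale of free energy (1 atm, 298 K, Grimme's treatment of low modes), the barrier counted from the separate molecules lies 13.0 kcal/mol higher than in electronic energy. The step then stands at a barrier of 18.6 kcal/mol above the isolated molecules, in free energy.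

That leaves the zero: from where is the barrier counted? Counting from the two partners' complex instead of the separate molecules adds 12.3 kcal/mol to the electronic barrier. On this second zero this step has a barrier of 17.9 kcal/mol above the complex of the two partners, in electronic energy. Beside it stands a barrier of 18.0 kcal/mol above the partners' complex, in free energy. The potential aims to copy ωB97M-V with def2-TZVPD.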